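Groups first, read straight off the drawing: in `C[C:1](O)([CH:3]=O)[NH2:5]` one carbon, C1, carries a methyl group, a hydroxyl group and an amino group, and right next to it stands the aldehyde carbon C3. The whole reaction as drawn is `C[C:1](O)([CH:3]=O)[NH2:5]>>[H]/[N:5]=[C:1](/C)O.O=[CH2:3]`. This note covers one step, the break-up of that aldehyde into two product molecules, `[H]/N=C(/C)O` and `C=O`. The steps of its class are taken from two public data sets and computed anew: those in which the same pattern of bonds between the same elements forms, breaks and changes in order.

The reactant is one molecule with no ring in it. Its chain has three carbons: the methyl carbon, C1 and C3. C1 has four neighbours, all joined by single bonds: the methyl carbon, the hydroxyl oxygen, N5 and C3. C3 has a double bond to its oxygen and one hydrogen of its own. N5 is an amino nitrogen with two hydrogens, and H5 is one of them.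

All four changes can be read from the drawing. C1-C3 breaks, and that cuts the molecule in two. N5-H5 breaks in the same step. C3-H5 forms, so H5 ends up on the carbon that has lost its link to C1. C1-N5 rises to a double bond. The methyl group, the hydroxyl group and the oxygen on C3 keep their bonds throughout. At the saddle point the reacting atoms C1, C3, H5 and N5 form a ring of four atoms. What comes out is an imine with one hydrogen left on N5, and formaldehyde, whose carbon C3 now bears the former H5 beside its own hydrogen.

Barriers from the minimum at the reactant end of the path, in electronic energy, in the gas phase, on geometries optimised at B3LYP-D3(BJ)/def2-SVP. 78.8 kcal/mol at B3LYP/def2-SVP, 79.0 kcal/mol at B3LYP-D3(BJ)/def2-SVP: this step's barrier moves by +0.2 kcal/mol between the two. The class's own record, 175 steps computed alike: a median move of 0.0 kcal/mol, eight of ten from -0.5 kcal/mol to +0.6 kcal/mol: this step lies inside that span. Between B3LYP/def2-SVP and B3LYP-D3(BJ)/def2-SVP the class's median move is small, 0.0 kcal/mol: on a next step of this class computed alike it is the allowance that counts: 0.6 kcal/mol around the barrier at B3LYP/def2-SVP with the median added, as in eight of ten or more of these steps. For this step the sum is 78.8 kcal/mol and the barrier at B3LYP-D3(BJ)/def2-SVP 79.0 kcal/mol: 0.2 kcal/mol apart, within the allowance; taken as it is, the barrier at B3LYP/def2-SVP misses that at B3LYP-D3(BJ)/def2-SVP by 0.2 kcal/mol; this step is one of the 175 steps counted.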